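Which molecules stand on the two sides of `O=[C:4]1[CH2:8][C@:9](c2ccoc2)(C(F)(F)F)[O:1]1>>O=[C:4]=[O:1].FC(F)(F)[C:9](c1ccoc1)=[CH2:8]`, and which bonds between its labelled atoms are gone or new? In the reactant, C9 carries a trifluoromethyl group and a furan ring, joined through a ring carbon that has no bond to the ring oxygen, and C9 bears no hydrogen; next to it, C8 is a methylene group, and the neighbour of C8 on the other side, C4, is the carbonyl carbon of the lactone. The step drawn here, read from left to right, is a loss of carbon dioxide from a beta-lactone ([2+2] cycloreversion to an alkene). The left side is the single molecule `O=[C:4]1[CH2:8][C@:9](c2ccoc2)(C(F)(F)F)[O:1]1`, a lactone whose ring has four members. O1 is the ring oxygen, bonded to C4 and C9, and C8 links C4 and C9; C9 is a stereocentre as drawn. The right side holds two molecules. One is carbon dioxide, `O=[C:4]=[O:1]`, with C4 at its centre and O1 as one of its two oxygens, the other being the carbonyl oxygen of the lactone. The second is the alkene `FC(F)(F)[C:9](c1ccoc1)=[CH2:8]`, with a methylene end at C8 and no stereocentre at C9. Two bonds break: C8-C4 and C9-O1. O1-C4 rises to a double bond, and C8-C9 rises to a double bond. No pair of atoms is bonded on the right that is unbonded on the left. Only the level of the energy changes: the geometries are those of B3LYP-D3(BJ)/def2-SVP; all energies are electronic energies in the gas phase; reaction energies are differences between the separate, relaxed molecules of the two sides. This step's reaction energy is -12.0 kcal/mol at B3LYP-D3(BJ)/def2-SVP and -18.4 kcal/mol at B3LYP-D3(BJ)/def2-TZVP, a shift of -6.4 kcal/mol. Within the class, over 172 counted steps, shifts run from -6.7 kcal/mol to -5.1 kcal/mol in eight cases of ten, with a median of -6.0 kcal/mol; this step is among those counted and lies inside that span. On a further step of the class, the estimate of the reaction energy at B3LYP-D3(BJ)/def2-TZVP is the value at B3LYP-D3(BJ)/def2-SVP less 6.0 kcal/mol, usually to within 0.9 kcal/mol, that span's farthest reach from its median; what the margin covers is the shift's spread among the counted steps, not the error of either level. Worked on this step, -12.0 kcal/mol less 6.0 kcal/mol makes -18.0 kcal/mol; at B3LYP-D3(BJ)/def2-TZVP the calculation gives -18.4 kcal/mol, 0.4 kcal/mol away, inside the margin.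

How often such an estimate holds was counted on some computed cases of the class; for further cases it may hold less often.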